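I start with the drawing: `CC(=O)O/[CH:2]=[CH:1]/[CH:6]=[CH2:3].C[C:9](C)=[CH:4][N+](=O)[O-]>>CC(=O)O[C@H:2]1[CH:1]=[CH:6][CH2:3][C:9](C)(C)[C@H:4]1[N+](=O)[O-]`. The forecaster's first thought was that the oxygen on C2 would raise the electron density of the four-carbon chain and concentrate the reactive orbital on C3. It reasoned that the nitro group on C4 would make C9 the most electrophilic site of the other molecule. From those two thoughts it expected C3-C9 to be the shorter contact at the transition state. C2-C4 should be the longer one. It reasoned that the two methyl groups on C9 would push the C3-C9 contact outward. That should moderate the gap between the two contacts. The forecaster pictured the new ring as only partly formed. It expected a central transition state. On the barrier, the forecaster reasoned that the pairing of the acetoxy and nitro groups should help. It argued that the methyl groups on C9 should block the contact that the electrons would favour. It reasoned too that the loss of freedom when two molecules become one should add to the free energy. Its barrier would come from weighing these three things.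

Now I turn to the calculation, one question at a time. The step drawn here, read from left to right, is a Diels-Alder reaction. Partner A is `[CH2:3]=[CH:6]/[CH:1]=[CH:2]/OC(C)=O`, which bears C1, C2, C3 and C6, and partner B is `C[C:9](C)=[CH:4][N+](=O)[O-]`, which bears C4 and C9. I read the bonds off the drawing before anything else. C3-C9 is a new bond, and so is C2-C4. C6-C1 rises to a double bond. C3-C6, C1-C2 and C9-C4 each drop to a single bond. The product ring holds C2, C1, C6, C3, C9 and C4, six atoms. C2 keeps the acetoxy group, C4 keeps the nitro group, and C9 keeps both methyl groups.

What does the saddle point look like? The optimised structure has a single imaginary frequency of 414i cm-1. The path runs in one stage. I measure one contact, then the other. The saddle point holds a C3-C9 distance of 2.10 Å at the transition state. The forecast of 2.15 Å for C3-C9 is 0.05 Å longer than the calculated value and counts as a hit. Now the contact at the acetoxy end. There the structure has a C2-C4 distance of 2.44 Å. The forecast of 2.45 Å for C2-C4 is 0.01 Å longer than the calculated value and counts as a hit. Next I check the finished ring, which has a C3-C9 distance of 1.56 Å at the product end of the path and a C2-C4 distance of 1.54 Å.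

How far have the bonds come? The bond orders are of Wiberg's kind, in the IAO basis and the charges are IAO charges, at B3LYP-D3(BJ)/def2-SVP. The two forming bonds carry a bond order of 0.44 for C3-C9 at the transition state and a bond order of 0.24 for C2-C4. Along the chain of partner A, I find a bond order of 1.40 for C6-C1, a bond order of 1.43 for C3-C6 and a bond order of 1.46 for C1-C2. On partner B, I find a bond order of 1.36 for C9-C4. C3-C9 stands at 46% of its change in bond order. C2-C4 stands at 25% of its change in bond order. On average the two forming bonds stand at 35% of their change in bond order. The blind forecast that the transition state would be central does not hold: the saddle point is early.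

Where does the charge go? Partner A has given up 0.17 e of charge at the transition state, and partner B has taken up 0.17 e of charge at the transition state. I compare the two orbital pairings. The gap from the HOMO of partner B to the LUMO of partner A at B3LYP-D3(BJ)/def2-SVP, 6.6 eV, is larger than the gap from the HOMO of partner A to the LUMO of partner B at B3LYP-D3(BJ)/def2-SVP, 4.0 eV.

Now the energy. What does it cost to reach this geometry? Unless something else is named, an energy here is a free energy (harmonic, 1 M) at ωB97M-V/def2-TZVP on geometries from B3LYP-D3(BJ)/def2-SVP in the gas phase and a barrier is counted from the separated molecules. The 19.8 kcal/mol of electronic energy to distort partner A, the 16.0 kcal/mol of electronic energy to distort partner B and the electronic interaction energy of -26.8 kcal/mol between them add up to the barrier of 9.0 kcal/mol in electronic energy above the separated molecules at B3LYP-D3(BJ)/def2-SVP in the gas phase. For the whole step, the calculation has a reaction energy that comes to -27.4 kcal/mol between the separate, relaxed molecules of the two sides, in free energy (harmonic, 1 M) at ωB97M-V/def2-TZVP//B3LYP-D3(BJ)/def2-SVP in the gas phase. Last comes the height of the saddle point. Keeping the structures of the saddle point and of the minima on both sides as B3LYP-D3(BJ)/def2-SVP gave them, the barrier in free energy (harmonic, 1 M) above the separated molecules in the gas phase is 24.8 kcal/mol at B3LYP-D3(BJ)/def2-SVP, 38.7 kcal/mol at B3LYP/6-31G(d), 23.6 kcal/mol at PBE0-D3(BJ)/def2-SVP, 31.7 kcal/mol at ωB97X-D/6-311+G(d,p) and 32.2 kcal/mol at ωB97M-V/def2-TZVP. The blind forecast of 29.0 kcal/mol for the barrier in free energy (harmonic, 1 M) above the separated molecules at ωB97M-V/def2-TZVP//B3LYP-D3(BJ)/def2-SVP in the gas phase lies 3.2 kcal/mol under the calculated value.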